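The forecaster could see the structures and which bonds change, and it could see nothing of the energies, lengths or charges. We write the step on the board: `C/[N:6]=[N+:3](\C)[N-:4]C(=O)C(F)(F)F.C/[CH:9]=[CH:8]/OC(F)(F)F>>C[N:6]1[N:3](C)[N:4](C(=O)C(F)(F)F)[C@@H:9](C)[C@@H:8]1OC(F)(F)F`. The step drawn here, read from left to right, is a 1,3-dipolar cycloaddition of an azimine to an alkene. Partner A is `C/[N:6]=[N+:3](\C)[N-:4]C(=O)C(F)(F)F`, which bears N3, N4 and N6, and partner B is `C/[CH:9]=[CH:8]/OC(F)(F)F`, which bears C8 and C9.

Let us read the drawing. N3 carries the formal positive charge and N4 the formal negative one. On N4 stands the trifluoroacetyl group, and N3 and N6 each bear a methyl group. On the alkene, C9 carries a methyl group and C8 a trifluoromethoxy group. Two bonds form, N6-C8 and N4-C9. In the drawing N6-N3 drops to a single bond and C8-C9 drops to a single bond. The product is drawn with a five-membered ring.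

The forecaster reasoned that the trifluoroacetyl group would pull density away from N4 and lower the empty orbital of partner A. It expected N6 to be the richer end. The forecaster thought that the oxygen on C8 would push density onto C9, but the trifluoromethyl group on that oxygen should blunt this push. The forecaster expected N4-C9 to be the shorter partial bond at the saddle point, with N6-C8 the longer one. It expected this because the interaction of nucleophile and electrophile should dominate early bond formation. The forecaster reasoned that the reactive dipole and the electronic complementarity should help the barrier, and that the weakened donation and the substituted alkene should keep it from being very low. The forecaster concluded that both forming bonds would stay long at the saddle point, so the saddle point should be central rather than late.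

Now we turn to the calculation. The path runs in one stage. The optimised structure has an N6-C8 distance of 2.02 Å at the transition state. The forecast of 2.36 Å for N6-C8 came out 0.34 Å too long. On to N4-C9, where the calculation has an N4-C9 distance of 2.11 Å. The forecast of 2.08 Å for N4-C9 came out 0.03 Å too short, which counts as a hit. But the forecast that N4-C9 would be the shorter partial bond does not hold: N6-C8 is the shorter one.

Where do the bonds stand at that saddle point? Charges are IAO charges and bond orders are Wiberg bond orders in the IAO basis, at B3LYP-D3(BJ)/def2-SVP. The two forming bonds show a bond order of 0.45 for N6-C8 at the transition state and a bond order of 0.37 for N4-C9. The bonds drawn double in the partners show a bond order of 1.31 for N6-N3 and a bond order of 1.39 for C8-C9. The two forming bonds have made 39% of their change in bond order on average. The blind forecast that the transition state would be central does not hold: the saddle point is early.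

From here on we talk energies. What follows is enthalpy at ωB97M-V/def2-TZVP on geometries from B3LYP-D3(BJ)/def2-SVP in the gas phase wherever nothing else is named, with each barrier counted from the complex of the two partners. We start with the frontier orbitals: the gap from the HOMO of partner B to the LUMO of partner A at B3LYP-D3(BJ)/def2-SVP, 4.2 eV, is smaller than the gap from the HOMO of partner A to the LUMO of partner B at B3LYP-D3(BJ)/def2-SVP, 7.3 eV. Now the charge between the partners: partner B has given up 0.10 e of charge at the transition state, and partner A has taken up 0.10 e of charge at the transition state.

What do the partners pay for the shape of the saddle point? The electronic distortion energy of partner B at B3LYP-D3(BJ)/def2-SVP in the gas phase, 14.8 kcal/mol, is larger than that of partner A, 11.0 kcal/mol. Against that the calculation sets an electronic interaction energy of -20.9 kcal/mol between the two distorted partners at the transition state at B3LYP-D3(BJ)/def2-SVP in the gas phase. For the whole step we have a reaction energy of -34.6 kcal/mol in enthalpy between the minima at the two ends of the path at ωB97M-V/def2-TZVP//B3LYP-D3(BJ)/def2-SVP in the gas phase.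

Last comes the climb from the complex. Keeping the structures of the saddle point and of the minima on both sides as B3LYP-D3(BJ)/def2-SVP gave them, the barrier in enthalpy above the complex of the two partners in the gas phase is 15.7 kcal/mol at B3LYP-D3(BJ)/def2-SVP, 17.4 kcal/mol at M06-2X/6-31G(d), 17.1 kcal/mol at PBE0-D3(BJ)/def2-TZVP, 17.6 kcal/mol at ωB97X-D/def2-SVP and 20.9 kcal/mol at ωB97M-V/def2-TZVP. The blind forecast of 19.0 kcal/mol for the barrier in enthalpy above the complex of the two partners at ωB97M-V/def2-TZVP//B3LYP-D3(BJ)/def2-SVP in the gas phase came out 1.9 kcal/mol too low, which counts as a hit.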